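`[Cl:2][C:9][Cl:7].FC(F)(F)[C:1]#[C:8]C1CCC1`

Question: in this step, which atoms of the two molecules become bonded to each other, and how does the step stand in its class? C9 of `[Cl:2][C:9][Cl:7]` carries two chlorine atoms, Cl2 and Cl7, and nothing else; in the alkyne `FC(F)(F)[C:1]#[C:8]C1CCC1`, C1 carries a trifluoromethyl group and C8 a cyclobutyl group; the right side is `FC(F)(F)C1=C(C2CCC2)C1(Cl)Cl`. With labels, the step is drawn as `[Cl:2][C:9][Cl:7].FC(F)(F)[C:1]#[C:8]C1CCC1>>FC(F)(F)[C:1]1=[C:8](C2CCC2)[C@:9]1([Cl:2])[Cl:7]`. As drawn, from left to right, this step is an addition of a singlet carbene to an alkyne (a cyclopropene forms). The left side holds two separate molecules. The first is a carbene: C9 has two bonds, both to chlorine, and no hydrogen. The second has a triple bond between C1 and C8, and each of these carbons is bonded to one further carbon: on C1 the carbon bearing three fluorine atoms, on C8 a ring carbon of the four-membered ring. The right side holds one molecule, with a three-membered ring of C1, C8 and C9. Two new bonds close that ring: C9-C1 forms and C9-C8 forms, so C9 has four bonds in the product. No bond drawn on the left breaks. C1-C8 is triple on the left and double on the right, and this double bond lies inside the new ring. The product has two carbon rings, the new three-membered one and the four-membered one, linked through C8. A reaction energy is the difference between the separate, relaxed molecules of the two sides; both levels are run on one set of geometries, from B3LYP-D3(BJ)/def2-SVP; electronic energies in the gas phase are used throughout. This step's reaction energy is -73.8 kcal/mol at B3LYP-D3(BJ)/def2-SVP and -68.2 kcal/mol at ωB97M-V/def2-TZVP; the shift is +5.6 kcal/mol. Among the 239 steps counted for this class, shifts run from +5.0 kcal/mol to +7.3 kcal/mol in eight cases of ten, with a median of +6.1 kcal/mol; this step, one of those counted, lies inside that span. As to a further step of the class, its reaction energy at B3LYP-D3(BJ)/def2-SVP plus 6.1 kcal/mol stands for the one at ωB97M-V/def2-TZVP, give or take 1.2 kcal/mol, that span's farthest reach from its median; the margin is on the shift between the two levels alone, not on how accurate either level is. For this step the rule yields -73.8 kcal/mol plus 6.1 kcal/mol, that is -67.7 kcal/mol; the calculation at ωB97M-V/def2-TZVP has -68.2 kcal/mol; 0.5 kcal/mol apart, inside the margin.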